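Which bonds change between which atoms in the step `C=[C:2]1[O:9][C:3](=O)[C@@:4]1(C)C(OC)OC>>C=[C:2]=[O:9].COC(OC)[C:4](C)=[C:3]=O`, and what does each molecule become?

As drawn, from left to right, this step is a [2+2] cycloreversion of a 4-alkylidene beta-lactone to two ketenes.

On C4 sit a methyl group and a dimethoxymethyl group, and the drawing gives this carbon a defined configuration. Next to it in the ring, C2 bears an exocyclic methylene group and C3 bears a carbonyl oxygen. O9 links C2 and C3, completing a ring of four atoms with C4. From left to right, C4-C2 breaks and C3-O9 breaks. C4-C3 rises to a double bond, which gives the disubstituted ketene `COC(OC)[C:4](C)=[C:3]=O`: C3 is its central carbon, and C4 is its outer carbon, bearing the methyl and dimethoxymethyl groups. O9-C2 rises to a double bond, which gives the unsubstituted ketene `C=[C:2]=[O:9]`: C2 is its central carbon, the methylene carbon is its outer carbon, and the former ring oxygen O9 is its terminal oxygen.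

The barriers told here are electronic energies, all at B3LYP-D3(BJ)/def2-SVP; the structures are the gas-phase ones throughout, and a solvent model is laid on them in single-point calculations; a barrier is counted from the reactant at its lowest located minimum.

From the gas phase to a conductor-like polarizable continuum model of acetonitrile this step's barrier goes from 48.5 kcal/mol to 43.5 kcal/mol, a shift of -5.0 kcal/mol with the change of medium.

With 55 steps of this class counted, the barrier shifts by a median of -4.7 kcal/mol, in eight of ten steps by -7.1 kcal/mol to -2.9 kcal/mol; this step is one of the counted; it lies within that span.

As for a further step of this class, the barrier in the conductor-like model of acetonitrile is estimated as the one in the gas phase less 4.7 kcal/mol, in most cases within 2.4 kcal/mol, the farthest that the span runs from its median; the margin is on the shift alone, not on how true the continuum model is; with 2.4 kcal/mol of margin on 4.7 kcal/mol, eight cases of ten share the sign of the shift, while its size runs from -7.1 kcal/mol to -2.9 kcal/mol.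

Taking this step as the case, 48.5 kcal/mol less 4.7 kcal/mol is 43.8 kcal/mol, beside 43.5 kcal/mol computed in the conductor-like model of acetonitrile; the gap, 0.3 kcal/mol, lies inside the margin; without the 4.7 kcal/mol of the rule the gap is 5.0 kcal/mol.

How often such an estimate holds was counted on some computed cases of the class; for further cases it may hold less often.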